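A: Start from the bonds. In `C[O:7][C:2](=[O:6])[CH:5]=[C:8](N)N` the methoxy oxygen O7 is attached to the carbonyl carbon C2. In `C[O:7][C:8](N)(N)[CH:5]=[C:2]=[O:6]` the same oxygen is attached to C8, the carbon that carries the two amino groups. So C8-O7 forms and C2-O7 breaks.

B: And the carbon chain between them?

A: As drawn, C8-C5 drops to a single bond and C2-C5 rises to a double bond. O6 stays on C2, and C5 keeps its hydrogen. The product has C5, C2 and O6 joined by two double bonds in a row, and C8 has four single bonds.

B: So the methoxy group moves from one end of a three-carbon chain to the other. Which atoms take part?

A: O7, C2, C5 and C8. Count them round: the reacting atoms form a ring of four atoms at the transition state.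

B: Then my questions. How high is the climb? Where on the path does the transition state lie? Does the path have one stage or several? And where does each of the two bonds to O7 stand along the way?

A: We need conventions for that. For bonding, the charges are IAO charges and the bond orders are of Wiberg's kind, in the IAO basis. For energies, energies are given in electronic energy at B3LYP-D3(BJ)/def2-SVP in the gas phase, unless something else is named, and a barrier is counted from the minimum at the reactant end of the path.

B: Good. Take a point near the reactant end. I want to see the distance from O7 to C8 there, and what holds O7 to C2.

A: The calculation gives this much: 26% into the stretch of the path in which the bonds change, the electronic energy at B3LYP-D3(BJ)/def2-SVP in the gas phase stands at 36.7 kcal/mol above the minimum at the reactant end of the path; C8-O7 is 2.35 Å long (bond order 0.06), C2-O7 is 1.46 Å long (0.83).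

B: Noted. Next the shape of the path.

A: According to the calculation, the path runs in one stage.

B: And the position of the top?

A: In the calculation, the transition state comes at 71% of the stretch of the path in which the bonds change. As a verdict on that, judged by how far the bond changes have come, the transition state is late.

B: What do the two bonds to O7 look like at that place?

A: There O7 sits between its two carbons: 71% into the stretch of the path in which the bonds change, the electronic energy at B3LYP-D3(BJ)/def2-SVP in the gas phase stands at 49.6 kcal/mol above the minimum at the reactant end of the path; C8-O7 is 1.79 Å long (bond order 0.48), C2-O7 is 1.90 Å long (0.35).

B: I also asked where each bond passes its midpoint.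

A: The calculation places them separately. For the new bond, C8-O7 is half changed at 69% of the stretch of the path in which the bonds change. For the old one, C2-O7 is half changed at 62% of that stretch.

B: I will leave those as they stand. Now the height itself.

A: On the path's own surface the calculation gives a barrier of 49.6 kcal/mol in electronic energy above the minimum at the reactant end of the path at B3LYP-D3(BJ)/def2-SVP in the gas phase. Single points on the same geometries give a barrier of 49.1 kcal/mol in electronic energy above the minimum at the reactant end of the path at ωB97M-V/def2-TZVP//B3LYP-D3(BJ)/def2-SVP in the gas phase.

B: One thing remains. Go to the product end of the stretch. I want to see O7 on C8, its distance from C2, and the energy there.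

A: For that end the calculation has the following: 99% into the stretch of the path in which the bonds change, the electronic energy at B3LYP-D3(BJ)/def2-SVP in the gas phase stands at 44.2 kcal/mol above the minimum at the reactant end of the path; C8-O7 is 1.50 Å long (bond order 0.80), C2-O7 is 2.37 Å long (0.05).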